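What stands at the reactant end, with every bond still as drawn? There are two molecules. One is `C=CC[N+:9](=[CH2:8])[O-:6]`, in which N9 carries an allyl group, a double bond to the methylene carbon C8 and a single bond to the negatively charged O6. The other is `FC(F)(F)C(F)(F)[CH:5]=[CH2:3]`, a terminal alkene whose inner carbon C5 bears the pentafluoroethyl group and whose outer carbon C3 is a plain methylene end. The product is `C=CC[N:9]1[CH2:8][C@H:5](C(F)(F)C(F)(F)F)[CH2:3][O:6]1`, a ring of five members with nitrogen and oxygen side by side.

What has to happen to get from one drawing to the other? C8-C5 forms and O6-C3 forms. C8-N9 drops to a single bond, and C5-C3 drops to a single bond. The reacting atoms form a ring of five atoms at the transition state, and the arrangement there is exo.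

A drawing says nothing on timing or cost, and a sceptic wants both. Do the two new bonds change together or one after the other? Where on the path does the transition state lie? How high is the barrier, and does a second method give the same height?

Two conventions have to be fixed so that any of these figures can be read. On the side of the bonds, the bond orders are of Wiberg's kind, in the IAO basis. On the side of the energies, energies are given in electronic energy at B3LYP-D3(BJ)/def2-SVP in the gas phase, unless something else is named, and a barrier is counted from the complex of the two partners.

Now the path itself, beginning near the reactant end. The things to look at are the two gaps that must close, from the methylene carbon of the first molecule to the substituted alkene carbon, and from the oxygen to the alkene's terminal carbon. In the calculation, at 3% of the stretch of the path in which the bonds change the electronic energy at B3LYP-D3(BJ)/def2-SVP in the gas phase is 2.8 kcal/mol above the complex of the two partners, with C8-C5 at 2.86 Å (bond order 0.05), O6-C3 at 2.55 Å (0.08).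

The next thing to know is the location of the top. Along the computed path, the transition state comes at 57% of the stretch of the path in which the bonds change. How much does it cost to stand there? The optimised saddle point shows a barrier of 10.2 kcal/mol in electronic energy above the complex of the two partners at B3LYP-D3(BJ)/def2-SVP in the gas phase. Recomputing the energy on the same geometries yields a barrier of 12.9 kcal/mol in electronic energy above the complex of the two partners at ωB97M-V/def2-TZVP//B3LYP-D3(BJ)/def2-SVP in the gas phase.

What about the timing of the two new bonds? As for their sequence, along the path O6-C3 and C8-C5 change together.

What remains is the product end, where the same two distances and their bond orders are again the things to inspect, along with the energy of the closing ring. There, at 97% of the stretch of the path in which the bonds change the electronic energy at B3LYP-D3(BJ)/def2-SVP in the gas phase is 16.2 kcal/mol below the complex of the two partners, with C8-C5 at 1.68 Å (bond order 0.89), O6-C3 at 1.57 Å (0.88).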